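Which groups sit at the reacting atoms of `COC(=O)[N-:3][N+:6](C)=[CH2:1].C[C:2](C)=[CH2:8]>>COC(=O)[N:3]1[N:6](C)[CH2:1][C:2](C)(C)[CH2:8]1`? A methoxycarbonyl group sits on N3, a methyl group on N6 and two methyl groups on C2, while C1 and C8 are methylene ends. The step drawn here, read from left to right, is a 1,3-dipolar cycloaddition of an azomethine imine to an alkene.

What is each molecule on the left? The azomethine imine `[CH2:1]=[N+:6](C)[N-:3]C(=O)OC` is a chain of C1, N6 and N3: C1 is double-bonded to N6, N6 bears the positive formal charge and N3 bears the negative one. The alkene `[CH2:8]=[C:2](C)C` has its double bond between C2 and C8.

Which bonds are new on the product side? C1-C2 forms, joining the methylene end of the azomethine imine to the dimethyl-substituted alkene carbon. N3-C8 forms, joining the negatively charged nitrogen to the methylene end of the alkene.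

What becomes of the double bonds at the reacting atoms? C1-N6 drops to a single bond, and C2-C8 drops to a single bond.

What stands on the right? The product `COC(=O)[N:3]1[CH2:8][C:2](C)(C)[CH2:1][N:6]1C` is a neutral five-membered ring. It runs N3, N6, C1, C2, C8 and back to N3, and the formal charges on N3 and N6 are gone.

Only the level of the energy changes: the geometries are those of B3LYP-D3(BJ)/def2-SVP; a reaction energy is the difference between the separate, relaxed molecules of the two sides; electronic energies in the gas phase are used throughout. This step's reaction energy reads -43.8 kcal/mol at B3LYP-D3(BJ)/def2-SVP and -46.1 kcal/mol at ωB97M-V/def2-TZVP; that is a shift of -2.3 kcal/mol. Among the 238 steps counted for this class, the same change of level shifts the reaction energy by -1.9 kcal/mol in the median, by -2.9 kcal/mol to -0.7 kcal/mol in eight of ten; this step is among those counted and lies inside that span. With a further step of this class in hand, the class's rule gives its reaction energy at ωB97M-V/def2-TZVP as the one at B3LYP-D3(BJ)/def2-SVP less 1.9 kcal/mol, allowing 1.2 kcal/mol, as far as that span reaches from the median; such a margin covers the move from one level to the other and says nothing of the error left at the second. On this step: -43.8 kcal/mol less 1.9 kcal/mol gives -45.7 kcal/mol; at ωB97M-V/def2-TZVP the calculation gives -46.1 kcal/mol; 0.4 kcal/mol apart, inside the margin.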